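The bonds to be made and broken can be read off this scheme, with the reacting atoms labelled: `O=c1o[cH:9][cH:1][cH:8][c:2]1Cl.Br[C:7]#[CH:5]>>O=C1O[C@H:9]2[CH:1]=[CH:8][C@:2]1(Cl)[C:7](Br)=[CH:5]2`. The step drawn here, read from left to right, is a Diels-Alder reaction of a 2-pyrone with an alkyne. Two new single bonds are needed, C2-C7 and C9-C5, and each joins one molecule to the other. No bond is cut outright; the remaining changes lie among the multiple bonds. On the left stands the pyrone, a six-membered ring made of the ring oxygen, the carbonyl carbon, C2, C8, C1 and C9. C2 is bonded to the carbonyl carbon and carries chlorine, while C9 is bonded to the ring oxygen and carries hydrogen. Its partner is bromoacetylene, a two-carbon alkyne with bromine on C7 and hydrogen on C5. On the right stands a single bicyclic lactone with C2 and C9 as bridgeheads. Three bridges of two atoms link them: the carbonyl carbon with the ring oxygen, C8 with C1, and C7 with C5. C8-C1 rises to a double bond. C2-C8 drops to a single bond, and C1-C9 drops to a single bond. C7-C5 drops to a double bond. C2 now holds chlorine, the carbonyl carbon, C8 and C7; C9 holds the ring oxygen, hydrogen, C1 and C5. Electronic energies in the gas phase are used throughout; a reaction energy is the difference between the separate, relaxed molecules of the two sides; the geometries come from B3LYP-D3(BJ)/def2-SVP and stay the same at both levels. For this step the calculation gives a reaction energy of -39.6 kcal/mol at B3LYP-D3(BJ)/def2-SVP and of -33.1 kcal/mol at B3LYP-D3(BJ)/def2-TZVP: a shift of +6.5 kcal/mol. For this class (389 counted steps), the shift has its median at +7.0 kcal/mol; +6.3 kcal/mol to +8.0 kcal/mol holds eight of ten; among those counted, this step lies inside that span. Given a further step of the class, add 7.0 kcal/mol to its reaction energy at B3LYP-D3(BJ)/def2-SVP to estimate the one at B3LYP-D3(BJ)/def2-TZVP, allowing 1.0 kcal/mol (how far that span reaches from its median); the margin is on the shift between the two levels alone, not on how accurate either level is. On this step: -39.6 kcal/mol plus 7.0 kcal/mol gives -32.6 kcal/mol, where B3LYP-D3(BJ)/def2-TZVP gives -33.1 kcal/mol, 0.5 kcal/mol away, inside the margin. With the geometries unchanged, a better level, ωB97M-V/def2-TZVP, gives this step a reaction energy of -41.9 kcal/mol.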